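Question: in the step `ClC(Cl)(Cl)[C:7]([O:9][C@@H:1](c1ccccn1)[CH:2]=[CH2:5])=[NH:4]>>ClC(Cl)(Cl)[C:7](=[O:9])[NH:4][CH2:5]/[CH:2]=[CH:1]\c1ccccn1`, what is each molecule, which bonds are new and which are gone, and how does this step stand within its class?

On the left side, `[CH2:5]=[CH:2][C@@H:1]([O:9][C:7](=[NH:4])C(Cl)(Cl)Cl)c1ccccn1`, C1 is a stereocentre. It bears one hydrogen, the oxygen O9, a pyridine ring joined through the ring carbon next to the ring nitrogen, and a vinyl group made up of C2 and the methylene end C5. O9 links C1 to C7, and C7 carries a trichloromethyl group and a double bond to N4, which bears one hydrogen. On the right side stands `[O:9]=[C:7]([NH:4][CH2:5]/[CH:2]=[CH:1]\c1ccccn1)C(Cl)(Cl)Cl`, an amide in which C7 is the carbonyl carbon.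

The step drawn here, read from left to right, is a [3,3]-sigmatropic rearrangement of an allylic imidate to an amide (the Overman type).

The new bond is N4-C5, which joins the nitrogen of the left side to the methylene end of the vinyl group. O9-C1 breaks, which separates the pyridine-bearing carbon from the oxygen. Two drawn bonds at the C7 end change their type: C7-O9 rises to a double bond, giving the carbonyl group of the amide, and N4-C7 drops to a single bond. Two drawn bonds in the carbon chain change in the same way: C1-C2 rises to a double bond, and C2-C5 drops to a single bond. On the right side, N4 is bonded to C7 and C5 and bears one hydrogen, and C5 links N4 to C2. C1 and C2 each bear one hydrogen, and the new double bond is drawn cis, with the pyridine ring on C1 and C5 on C2 on the same side. C1 is no stereocentre on the right side.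

Reaction energies are differences between the reactant and the product, each at its lowest located minimum; one set of geometries, optimised at B3LYP-D3(BJ)/def2-SVP, serves both levels; electronic energies in the gas phase are used throughout. This step's reaction energy is -28.0 kcal/mol at B3LYP-D3(BJ)/def2-SVP and -24.2 kcal/mol at B3LYP-D3(BJ)/def2-TZVP, a shift of +3.8 kcal/mol. Over 279 counted steps of this class, the median shift is +1.6 kcal/mol, with eight of ten between +0.6 kcal/mol and +2.5 kcal/mol; among those counted, this step lies over that span. As to a further step of the class, the reaction energy at B3LYP-D3(BJ)/def2-TZVP is estimated as the one at B3LYP-D3(BJ)/def2-SVP plus 1.6 kcal/mol, allowing 1.0 kcal/mol, that span's farthest reach from its median; such a margin covers the move from one level to the other and says nothing of the error left at the second. For this step the rule yields -28.0 kcal/mol plus 1.6 kcal/mol, that is -26.4 kcal/mol; the calculation at B3LYP-D3(BJ)/def2-TZVP has -24.2 kcal/mol, 2.2 kcal/mol away, outside the margin.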